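The bonds to be made are read from `[Cl:7][C:4][Cl:2].CC[C:9]#[C:5]C(=O)OC>>CC[C:9]1=[C:5](C(=O)OC)[C@:4]1([Cl:7])[Cl:2]`: C4-C9 and C4-C5 form, and both have C4 at one end. The step drawn here, read from left to right, is an addition of a singlet carbene to an alkyne (a cyclopropene forms). The left side holds two molecules. The carbene `[Cl:7][C:4][Cl:2]` consists of three atoms: C4 and the two chlorine atoms Cl7 and Cl2, each joined to C4 by a single bond. C4 carries no other substituent and no hydrogen, and no formal charge is drawn on it. The alkyne `CC[C:9]#[C:5]C(=O)OC` has its triple bond between C9 and C5. Neither of these two carbons bears a hydrogen. C9 carries an ethyl group, attached through its methylene carbon. C5 carries a methyl ester group, attached through the carbonyl carbon, which also bears the doubly bonded oxygen and the methoxy oxygen. The right side holds one molecule, the cyclopropene `CC[C:9]1=[C:5](C(=O)OC)[C:4]1([Cl:7])[Cl:2]`, and every atom of the two starting molecules is found in it. Its ring has three members: C4, C5 and C9. C4 is joined to C9 through one new bond and to C5 through the other, and it now has four neighbours: Cl7, Cl2, C9 and C5. The link between C9 and C5 is drawn as a triple bond on the left and as a double bond on the right. Cl7-C4 and C4-Cl2 are drawn as single bonds on both sides. The drawing marks no bond as broken: each pair of atoms bonded on the left stays bonded on the right. The ethyl group remains on C9 and the methyl ester group on C5. In the ring, these two groups stand on the two carbons of the double bond, while the two chlorine atoms share the remaining ring carbon, C4. How far a bond has come means the share that it has made of its change in Wiberg bond order between the path's two ends; energies are electronic, at B3LYP-D3(BJ)/def2-SVP, in the gas phase, counted from the complex of the two partners. 2.4 kcal/mol is the barrier, -65.5 kcal/mol the reaction energy. At the saddle point C4-C9 measures 2.24 Å (bond order 0.23) and C4-C5 measures 2.59 Å (bond order 0.19). There the two forming bonds have come 19% of their way on the mean; in its class, 45 steps computed alike, the median is 26% and eight of ten lie between 18% and 31%: this step lies at the lower edge of that span. These steps split at their median reaction energy, -66.8 kcal/mol: the more downhill half has its saddle points at a median of 26%, the other half at 24%: in this class the two halves do not part clearly; this step is of the less downhill half. Three classes computed alike, in the order of their median reaction energies, each with that median and with the median of how far the bonds have come at its saddle points: this step's class, 45 steps: -66.8 kcal/mol, 26%; a 1,3-dipolar cycloaddition of a diazo compound to an alkene, 657 steps: -23.3 kcal/mol, 34%; a retro-Diels-Alder loss of an alkyne from a 7-oxanorbornadiene to a furan, 90 steps: +11.2 kcal/mol, 60%. At the more reliable ωB97M-V/def2-TZVP the median reaction energy for the 1,3-dipolar cycloaddition of a diazo compound to an alkene would be about -31 kcal/mol in place of -23.3 kcal/mol.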